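The bonds that have to break in `C[C@H]1[C@H](S(C)(=O)=O)[C@@H:6]2[CH:8]=[CH:2][C@H:3]1[N:7]=[N:5]2>>C[C@H]1[C@H](S(C)(=O)=O)[CH:6]=[CH:8][CH:2]=[CH:3]1.[N:7]#[N:5]` are C3-N7 and N5-C6. The step drawn here, read from left to right, is a retro-Diels-Alder loss of dinitrogen from the bicyclic adduct of an azine and an alkene. The reactant `C[C@H]1[C@H](S(C)(=O)=O)[C@@H:6]2[CH:8]=[CH:2][C@H:3]1[N:7]=[N:5]2` is a bicycle with C3 and C6 as its bridgeheads, and three bridges join these two atoms. One bridge is the pair of nitrogens N7 and N5, linked by a double bond. The second is the pair of carbons C2 and C8, also linked by a double bond, each with one hydrogen. The third is a saturated pair of carbons. C3 carries one hydrogen and is bonded to the bridge carbon bearing the methyl group; C6 carries one hydrogen and is bonded to the bridge carbon bearing the methylsulfonyl group. On the product side stands dinitrogen, `[N:7]#[N:5]`, in which N7-N5 is a triple bond. Beside it stands `C[C@H]1[C@H](S(C)(=O)=O)[CH:6]=[CH:8][CH:2]=[CH:3]1`, a cyclohexadiene: a six-membered ring of carbons with two double bonds, whose remaining two ring carbons are the ones bearing the methyl and methylsulfonyl groups. C3-C2 rises to a double bond, C6-C8 rises to a double bond, and C8-C2 drops to a single bond. By reaction energy is meant the difference between the separate, relaxed molecules of the two sides; the geometries come from B3LYP-D3(BJ)/def2-SVP and stay the same at both levels; the comparison is of electronic energies in the gas phase. This step's reaction energy reads -37.8 kcal/mol at B3LYP-D3(BJ)/def2-SVP and -44.2 kcal/mol at B3LYP-D3(BJ)/def2-TZVP: the reaction energy shifts by -6.4 kcal/mol. Within the class, over 538 counted steps, the shift has its median at -5.9 kcal/mol; -6.4 kcal/mol to -5.3 kcal/mol holds eight of ten; this step, one of those counted, lies at the lower end of that span. For a further step of this class, take 5.9 kcal/mol off the value at B3LYP-D3(BJ)/def2-SVP, and the result estimates its reaction energy at B3LYP-D3(BJ)/def2-TZVP; the margin is 0.6 kcal/mol, as far as that span reaches from the median; the margin tells how well the one level can stand in for the other in this class, not how accurate either is. Worked on this step, -37.8 kcal/mol less 5.9 kcal/mol makes -43.7 kcal/mol; the value computed at B3LYP-D3(BJ)/def2-TZVP is -44.2 kcal/mol, 0.5 kcal/mol away, inside the margin.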